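Begin at the reactant end of the path, before any bond has started to change. Write the step out with its labelled atoms: `C[C:10]1=[CH:4][CH:8]=[C:5](C(=O)C(F)(F)F)[CH2:1][S:2](=O)(=O)[CH2:3]1>>C[C:10](/[CH:4]=[CH:8]\[C:5](C(=O)C(F)(F)F)=[CH2:1])=[CH2:3].O=[S:2]=O`. The step drawn here, read from left to right, is a cheletropic loss of sulfur dioxide from a 2,7-dihydrothiepine 1,1-dioxide to a hexa-1,3,5-triene whose middle double bond is cis along the chain.

What do you have on the left? One molecule, a seven-membered ring of six carbons and one sulfur. Walk round it from the sulfur: S2, C1, C5, C8, C4, C10, C3, and back to S2. S2 carries two oxygens, each doubly bonded, and its two ring neighbours, C1 and C3, are methylene carbons with two hydrogens apiece. Inside the ring you see two double bonds, C5 to C8 and C4 to C10, joined by the single bond C8-C4.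

Which bonds go? Look at the sulfur. C1-S2 breaks and C3-S2 breaks, in the same step. Two bonds break, and no bond forms between atoms that were unbonded. The sulfur leaves with both its oxygens as the small molecule on the right, sulfur dioxide.

What becomes of the carbons? The ring opens at the sulfur and leaves a chain of six carbons from C1 to C3. Read along that chain: C1-C5 rises to a double bond, C5-C8 drops to a single bond, C8-C4 rises to a double bond, C4-C10 drops to a single bond, and C10-C3 rises to a double bond. C1 and C3 become the two methylene ends of the triene.

And what does this step bear at its reacting atoms? C1 and C3 themselves carry hydrogens alone. The groups sit one atom in. C5, next to C1, bears a trifluoroacetyl group, a carbonyl carbon with a trifluoromethyl group on it. C10, next to C3, bears a methyl group. C8 and C4, in the middle of the chain, carry one hydrogen each. Both groups stay on their carbons in the product. The two breaking bonds are therefore unlike as drawn: C1-S2 has the trifluoroacetyl group one carbon away from C1, and C3-S2 has the methyl group one carbon away from C3.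

Now to the saddle point: how far have the two breaking bonds come there, and where does that place this step in its class?

A bond's progress is the share made of its change in Wiberg bond order from end to end of the path; the energies, electronic, in the gas phase, at B3LYP-D3(BJ)/def2-SVP, count from the minimum at the reactant end of the path. This step's barrier is 22.1 kcal/mol and its reaction energy +13.4 kcal/mol. The saddle point has C1-S2 at 2.52 Å (bond order 0.20) and C3-S2 at 2.19 Å (bond order 0.38). 62%: so far, on the mean, the two breaking bonds have come at the saddle point; over 106 steps of the class, computed alike, the median is 64%, and the middle eight tenths run from 59% to 67%: this step lies inside that span. Of these steps the half with a reaction energy of +12.3 kcal/mol or under has its saddle points at a median of 63%, the other half at 65%: 2 points apart, the less uphill half the less far along, but step by step the tie is weak (a correlation of +0.47 between reaction energy and progress; under +0.50): in this class the two halves do not part clearly; this step is of the more uphill half. The 167 classes computed alike, cut in three by their median reaction energies: in the most downhill third (-107.9 kcal/mol to -35.0 kcal/mol) the classes' saddle points lie at a median of 26%, in the middle third at 39%, in the third at the uphill end (-7.8 kcal/mol to +38.4 kcal/mol) at 51%; this step's class, at +12.3 kcal/mol, is of the last third; for related steps textbooks know this direction, the more downhill the earlier the saddle point, as the Hammond postulate. In this step's class the bonds have come within 5 points of the class's median in eight of ten or more of the steps: so much to allow for on a next step of the class. A basis as small as def2-SVP describes oxidised sulfur poorly. With the geometries unchanged, a better level, ωB97M-V/def2-TZVP, gives this step a barrier of 38.4 kcal/mol and a reaction energy of +23.1 kcal/mol. At ωB97M-V/def2-TZVP the median reaction energy for this step's class would be about +22 kcal/mol in place of +12.3 kcal/mol.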